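`C=CC[N:8]=[N+:1]=[N-:7].COC(=O)C[C:9]#[CH:3]`

Two bonds have to be made, N8-C9 and N7-C3, in the reaction `C=CC[N:8]=[N+:1]=[N-:7].COC(=O)C[C:9]#[CH:3]>>C=CC[n:8]1[n:1][n:7][cH:3][c:9]1CC(=O)OC`. As drawn, from left to right, this step is a 1,3-dipolar cycloaddition of an azide to an alkyne.

On the azide side, N8 carries the carbon chain that ends in a terminal alkene. N1 is the central nitrogen and bears the formal positive charge, and N7 is the outer nitrogen and bears the formal negative charge. The drawing links these three atoms by the double bonds N8-N1 and N1-N7. On the alkyne side, C3 is the terminal carbon, the one that bears hydrogen, and C9 bears the methylene group attached to the ester group. C9 and C3 are joined by a triple bond. N8 is to be joined to C9 and N7 to C3, so a ring closes. The product `C=CCn1nncc1CC(=O)OC` has a five-membered ring of three nitrogens and two carbons, with the alkene chain on one ring nitrogen and the methylene group on the neighbouring ring carbon. Every atom of the two reactants stays in the product, and nothing leaves. The terminal alkene and the ester group stand outside the reacting atoms, and the drawing shows none of their bonds changing.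

Two conventions govern what comes next. In what comes, here the level is B3LYP-D3(BJ)/def2-SVP in the gas phase, energies are told in electronic energy and a barrier is measured from the complex of the two partners, save where something else is named. Further, the charges are IAO charges and the bond orders are of Wiberg's kind, in the IAO basis.

The atoms to watch along the path are the pair N8 and C9 and the pair N7 and C3. 24% into the stretch of the path in which the bonds change, the electronic energy at B3LYP-D3(BJ)/def2-SVP in the gas phase stands at 18.2 kcal/mol above the complex of the two partners; N8-C9 is 2.29 Å long (bond order 0.20), N7-C3 is 2.19 Å long (0.25).

Where does the transition state lie? 30% of the stretch of the path in which the bonds change lies before the transition state.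

How high does that saddle point stand? The calculation finds a barrier of 18.7 kcal/mol at B3LYP-D3(BJ)/def2-SVP in the gas phase, in electronic energy, above the complex of the two partners. The same saddle point also has a barrier of 23.4 kcal/mol at ωB97M-V/def2-TZVP//B3LYP-D3(BJ)/def2-SVP in the gas phase, in electronic energy, above the complex of the two partners.

How far have the two forming bonds changed at that saddle point? At the transition state the two forming bonds stand, on average, at 22% of their change in bond order; under 40% counts as early and over 60% as late, so it is early; the per cent of the stretch measures something else, the place on the way.

Along the path the bonds change in one stage.

What lengths and bond orders do N8-C9 and N7-C3 have further along the path? 76% into the stretch of the path in which the bonds change, the electronic energy at B3LYP-D3(BJ)/def2-SVP in the gas phase stands at 22.6 kcal/mol below the complex of the two partners; N8-C9 is 1.77 Å long (bond order 0.87), N7-C3 is 1.55 Å long (1.06). From the point at 76% of that stretch the energy has 46.8 kcal/mol yet to fall to the minimum at the product end of the path. The computed step as a whole has a -69.4 kcal/mol reaction energy at B3LYP-D3(BJ)/def2-SVP in the gas phase, in electronic energy, between the minima at the two ends of the path.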